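`C[C:6]#[N+:3][S-:5].C[C:9](C)=[CH:1]c1ccco1`

The question is what a methyl group in place of hydrogen on C6 does to the barrier of the addition `C[C:6]#[N+:3][S-:5].C[C:9](C)=[CH:1]c1ccco1>>C[C:6]1=[N:3][S:5][C@@H:1](c2ccco2)[C:9]1(C)C`, and what it does to the transition state of that addition.

As drawn, the alkene `C[C:9](C)=[CH:1]c1ccco1` is the same in both members. Its C9 carries two methyl groups, and its C1 carries one hydrogen and the furyl ring. The other partner is `C[C:6]#[N+:3][S-:5]` in the methyl member and `[CH:6]#[N+:3][S-:5]` in the hydrogen member. In this partner C6 is joined to N3, and N3 is joined to S5. Neither N3 nor S5 carries a group. C6-C9 forms, S5-C1 forms, the C6-N3 triple bond drops to a double bond, and the C9-C1 double bond drops to a single bond, so a ring closes. The group that varies therefore sits directly on an atom that gains a bond, and the other end of that new bond is the carbon with the two methyl groups.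

The forecaster reasoned that any group on C6 would be pushed against the two methyl groups on C9. It expected a hydrogen to slip in at small expense and a methyl group to meet a repulsive penalty. The forecaster reasoned too that the alkene would donate into the dipole at C6. It thought a methyl group on C6 would weaken that interaction. The forecaster concluded that the hydrogen member would have the lower barrier. It guessed a size for the gap as well.

Unless something else is named, an energy here is an electronic energy at ωB97M-V/def2-TZVP on geometries from B3LYP-D3(BJ)/def2-SVP in the gas phase, and a barrier is counted from the separated molecules. On the order of the two members, the blind forecast that the hydrogen member would have the lower barrier holds: the barrier in electronic energy above the separated molecules at ωB97M-V/def2-TZVP//B3LYP-D3(BJ)/def2-SVP in the gas phase for the methyl member, 14.4 kcal/mol, is higher than that for the hydrogen member, 12.3 kcal/mol. The blind forecast of 2.5 kcal/mol for the gap by which the hydrogen member would lie below the other, both barriers taken in electronic energy above the separated molecules at ωB97M-V/def2-TZVP//B3LYP-D3(BJ)/def2-SVP in the gas phase, came out 0.4 kcal/mol too large, which counts as a hit. Member against member, the barrier in electronic energy above the separated molecules at ωB97M-V/def2-TZVP//B3LYP-D3(BJ)/def2-SVP in the gas phase of the methyl member lies 2.1 kcal/mol above that of the hydrogen member.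

The next matter is the transition state of each member. The charges are IAO charges and the bond orders are of Wiberg's kind, in the IAO basis, at B3LYP-D3(BJ)/def2-SVP. The transition state is early in both members. The inquiry starts at the changed atom, with the new bond C6-C9, and then takes in the other new bond, S5-C1, which closes the ring at the carbon bearing the furyl ring. C6-C9 is further along than S5-C1 at the transition state of the hydrogen member. How evenly do the two new bonds change? In the calculation, the synchronicity at the transition state of the hydrogen member, 0.71, is smaller than that at the transition state of the methyl member, 0.80. The two members are about the same in the mean share of their change in bond order that the two forming bonds have made, the charge on S5, the charge on C9 and the charge on C1, all at the transition state. The changed atom itself remains to be examined, and there the charge on C6 at the transition state of the hydrogen member, -0.05 e, is more negative than that at the transition state of the methyl member, 0.11 e.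

Now the end of the step. The methyl member closes to `CC1=NS[C@@H](c2ccco2)C1(C)C` and the hydrogen member to `CC1(C)C=NS[C@H]1c1ccco1`. For these two products, the reaction energy in electronic energy between the separate, relaxed molecules of the two sides at ωB97M-V/def2-TZVP//B3LYP-D3(BJ)/def2-SVP in the gas phase for the methyl member, -47.3 kcal/mol, is higher than that for the hydrogen member, -50.1 kcal/mol. Finally, the barrier in electronic energy above the separated molecules at B3LYP-D3(BJ)/def2-SVP in the gas phase for the hydrogen member, 5.9 kcal/mol, is lower than that for the methyl member, 8.4 kcal/mol.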